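The bonds to make and break stand on the labelled drawing of the step: `CCC=[C:2]=[O:8].C[C:4](F)=[C:9]=O>>CC/C=[C:2]1\[O:8][C:9](=O)[C@@:4]1(C)F`. C4-C2 forms, and C9-O8 forms. C4-C9 drops to a single bond, and C2-O8 drops to a single bond. Two of these four bonds run between the molecules, and two lie within one molecule each.

Which atoms carry them? `CCC=[C:2]=[O:8]` is a ketene with an ethyl group on its end carbon. C2 is its central carbon and O8 its oxygen, so C2-O8 is the carbon-oxygen double bond of that ketene. `C[C:4](F)=[C:9]=O` is a second ketene, with a methyl group and a fluorine on its end carbon. That end carbon is C4 and the central carbon is C9, so C4-C9 is the carbon-carbon double bond of this ketene. The oxygen on C9 bears no label, and it is doubly bonded to C9 on both sides of the arrow.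

What do the new bonds build? Go round `CC/C=[C:2]1\[O:8][C:9](=O)[C@@:4]1(C)F`: C2 is joined to O8, O8 to C9, C9 to C4 and C4 to C2. That closes a four-membered ring of three carbons and one oxygen, a lactone with C9 as its carbonyl carbon. C2 keeps its double bond to the carbon bearing the ethyl group, and that double bond now stands outside the ring. C4 now carries four different groups: the methyl group, the fluorine, C9 and C2. The drawing fixes its configuration.

What barrier lies on the way from the two ketenes to this ring?

No structure was relaxed in a solvent: each number there rests on single points at the gas-phase geometries and is set against the gas phase; energies are electronic, at B3LYP-D3(BJ)/def2-SVP, the barrier counted from the complex of the two partners; 0.5 kcal/mol or less counts as about the same. The calculation finds a barrier of 16.2 kcal/mol in the gas phase.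

With the conductor-like model, acetonitrile lowers the barrier by 3.8 kcal/mol; toluene lowers it by 2.0 kcal/mol. With SMD, acetonitrile lowers the barrier by 3.5 kcal/mol; toluene lowers it by 1.4 kcal/mol. The two continuum models part most for toluene: SMD gives a barrier 0.6 kcal/mol higher than the conductor-like model.

Charges are IAO charges. The labelled atoms are the central carbon C2 and the oxygen O8 of the ethyl-bearing ketene, with the end carbon C4 and the central carbon C9 of the fluorinated ketene; C4-C2 and C9-O8 form at them, while C4-C9 and C2-O8 each drop to a single bond. At the transition state the labelled atoms bear 0.30 e more charge, signs aside, than at the reactant end of the path. Of every 100 steps computed alike whose labelled atoms bear over 0.10 e more charge, signs aside, at the transition state, acetonitrile in the conductor-like model lowers the barrier in 64, leaves it about the same in 20 and raises it in 16: this step is one of the 64 with the lower barrier; in SMD acetonitrile lowers this step's barrier.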